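The vinyl member: `C=C/[CH:3]=[N+:1](/C)[O-:6].C1[CH:7]=[CH:9]1>>C=C[C@@H:3]1[N:1](C)[O:6][C@H:9]2C[C@@H:7]12`. The cyano member: `C/[N+:1]([O-:6])=[CH:3]/C#N.C1[CH:7]=[CH:9]1>>C[N:1]1[O:6][C@H:9]2C[C@H:7]2[C@@H:3]1C#N`. Read from left to right, both reactions drawn here are of one class: each is a 1,3-dipolar cycloaddition of a nitrone to an alkene.

Same in both: the alkene is cyclopropene, whose C7-C9 double bond sits in a three-membered ring closed by a methylene carbon. The nitrone core is shared too: a C3-N1 double bond, with a methyl group and O6 on N1. N1 carries the formal plus charge, O6 the formal minus charge. Two bonds form, C3-C7 and O6-C9, and no bond breaks. C3-N1 drops to a single bond, and C7-C9 drops to a single bond. The one changed group stands directly on C3, an atom that gains a new bond: a vinyl group in the vinyl member, a cyano group in the cyano member. Each product is a neutral bicycle: a five-membered ring of C3, N1, O6, C9 and C7, sharing C7-C9 with the intact three-membered ring, with the methyl group still on N1 and the varied group still on C3.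

The zero of both barriers is the separated molecules; at 1.0 kcal/mol or less a gap counts as too close to call; the barriers are given in electronic energy, all of them at B3LYP-D3(BJ)/def2-SVP; one set of geometries, from the gas phase, serves both media. The barriers in the gas phase are 5.5 kcal/mol for the vinyl member and 3.6 kcal/mol for the cyano member; the gap is 1.9 kcal/mol, and the lower barrier is the cyano member's. In a conductor-like polarizable continuum model of acetonitrile, the vinyl member has a barrier of 8.3 kcal/mol and the cyano member one of 6.0 kcal/mol; between the two lies a gap of 2.3 kcal/mol, the cyano member being the lower. Between the gas phase and the conductor-like model of acetonitrile the two barriers move by +2.8 kcal/mol (the vinyl member) and +2.4 kcal/mol (the cyano member); the gap between the two, counted as the cyano member's barrier less the vinyl member's, changes from -1.9 kcal/mol to -2.3 kcal/mol, by 0.4 kcal/mol. Over 161 counted pairs, made of 208 reactions of this class, by size, the median move is 2.9 kcal/mol for a barrier and 0.4 kcal/mol for a gap, and eight gaps of ten move by 1.0 kcal/mol or less; where the gap is called in the gas phase, in 97 pairs, the order holds in the conductor-like model of acetonitrile in 78, turns in 2 and is too close to call in 17; the count takes in this pair too. With a further pair of the class in view, carry the gap over from the gas phase to the conductor-like model of acetonitrile unchanged and allow 1.0 kcal/mol, which covers eight cases of ten; a single barrier is another matter: its median move, 2.9 kcal/mol, is at least twice the gap's, 0.4 kcal/mol; these numbers are on the change of medium alone, not on how true the continuum model is. Here the gap moves by 0.4 kcal/mol, which is within the allowance of 1.0 kcal/mol; the pair's order holds: the cyano member has the lower barrier in the gas phase and in the conductor-like model of acetonitrile.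

How often such an estimate holds was counted on some computed cases of the class; for further cases it may hold less often.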